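A: Start from what is drawn. The reactant `N[C:6](=[O:8])[CH2:3][C:2](N)=O` has a methylene carbon, C3, between two amide carbons, C6 and C2. Each of them carries an amino group and a carbonyl oxygen; the oxygen on C6 is O8.

B: And the product `N[C:6]([O:8][C:2](N)=O)=[CH2:3]`?

A: There O8 bridges C6 and C2, and C3 is a terminal methylene end on C6. So the carbamoyl group on C2 moves from carbon to oxygen. C2-O8 forms and C3-C2 breaks. C3-C6 rises to a double bond, and C6-O8 drops to a single bond.

B: Which atoms take part at the saddle point?

A: C2, C3, C6 and O8. At the saddle point the reacting atoms form a ring of four atoms.

B: Then the open questions. How high is the barrier for such a shift? How does the number differ from one level to another? From where do you count?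

A: The convention comes before any energy: barriers are counted from the minimum at the reactant end of the path; unless something else is named they are given in electronic energy, in the gas phase, at B3LYP-D3(BJ)/def2-SVP. The saddle point and the minima on both sides were optimised there, and the other levels are single points on those structures.

B: Go through them by name.

A: For this migration, the barrier in electronic energy above the minimum at the reactant end of the path in the gas phase, always with the saddle point and the minima on both sides as optimised at B3LYP-D3(BJ)/def2-SVP, comes to 68.0 kcal/mol at B3LYP-D3(BJ)/def2-SVP, 68.2 kcal/mol at B3LYP/def2-SVP and 68.4 kcal/mol at ωB97M-V/def2-TZVP.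

B: The two levels that share a basis set differ by the dispersion term. What does that term do here?

A: At B3LYP-D3(BJ)/def2-SVP, in electronic energy, the D3(BJ) dispersion term moves the barrier, counted from the minimum at the reactant end of the path, by 0.1 kcal/mol, which counts as about the same.

B: And the step to the third level?

A: In electronic energy in the gas phase, the change from B3LYP-D3(BJ)/def2-SVP to ωB97M-V/def2-TZVP//B3LYP-D3(BJ)/def2-SVP moves the barrier, counted from the minimum at the reactant end of the path, by 0.3 kcal/mol, which counts as about the same.

B: What about the two ends of the path?

A: At the geometry's own level the calculation finds a reaction energy of 23.8 kcal/mol in electronic energy between the minima at the two ends of the path at B3LYP-D3(BJ)/def2-SVP in the gas phase.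

B: With the dispersion term left out?

A: That single point yields a reaction energy of 23.2 kcal/mol in electronic energy between the minima at the two ends of the path at B3LYP/def2-SVP//B3LYP-D3(BJ)/def2-SVP in the gas phase.

B: And the remaining one?

A: There the result is a reaction energy of 23.5 kcal/mol in electronic energy between the minima at the two ends of the path at ωB97M-V/def2-TZVP//B3LYP-D3(BJ)/def2-SVP in the gas phase.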